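`c1ccc([CH2:11]/[CH:8]=[CH:3]\[CH:4]=[CH:5]/[CH:9]=[CH2:6])nc1>>c1ccc(/[CH:11]=[CH:8]/[CH:3]=[CH:4]\[CH:5]=[CH:9]/[CH3:6])nc1`

`Fc1ccc([CH2:11]/[CH:8]=[CH:3]\[CH:4]=[CH:5]/[CH:9]=[CH2:6])cc1>>Fc1ccc(/[CH:11]=[CH:8]/[CH:3]=[CH:4]\[CH:5]=[CH:9]/[CH3:6])cc1`

The two reactions shown share their class: either one, taken from left to right as drawn, is a [1,7]-sigmatropic hydrogen shift.

Both reactions share one open chain of seven carbons, running C11, C8, C3, C4, C5, C9, C6, and the same bonds change in both. On the left-hand side of each reaction, C11 is a saturated carbon bearing H11 and a ring, and the chain has double bonds at C8-C3, C4-C5 and C9-C6, with C6 as a methylene end. On the right-hand side, C6 is a methyl end bearing the former H11, and C11 is a doubly bonded carbon bearing the ring. H11-C6 forms and H11-C11 breaks. Each of C11-C8, C3-C4 and C5-C9 rises to a double bond, and each of C8-C3, C4-C5 and C9-C6 drops to a single bond. The one group that is changed is the ring. The 2-pyridyl member has a pyridine ring joined through the ring carbon next to nitrogen, and the 4-fluorophenyl member has a benzene ring with fluorine opposite the point of attachment. On both sides of each reaction this group sits on C11, an atom whose bonds change. The ring nitrogen and the fluorine lie further off.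

A difference of 1.0 kcal/mol or less is too close to call; above that, the lower reaction energy is the more negative or less positive one; gas phase and electronic energy are common to the four reaction energies; a reaction energy is, for both members, the difference between the reactant and the product, each at its lowest located minimum, left-hand side subtracted from right-hand side; reactants and products keep the structures optimised at B3LYP-D3(BJ)/def2-SVP, at whichever level their energy is computed.

At B3LYP/def2-SVP the 2-pyridyl member shows a reaction energy of -10.0 kcal/mol, the 4-fluorophenyl member one of -8.7 kcal/mol: the 2-pyridyl member is lower in reaction energy by 1.3 kcal/mol.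

At B3LYP-D3(BJ)/def2-SVP, -8.6 kcal/mol is computed as the reaction energy of the 2-pyridyl member, -7.8 kcal/mol as that of the 4-fluorophenyl member; the two differ by 0.8 kcal/mol: too close to call.

The 4-fluorophenyl member's reaction energy less the 2-pyridyl member's equals the energy of an exchange on paper, in which the 4-fluorophenyl member's reaction runs forwards and the 2-pyridyl member's backwards.

The shifts from B3LYP/def2-SVP to B3LYP-D3(BJ)/def2-SVP are +1.4 kcal/mol (the 2-pyridyl member) and +0.9 kcal/mol (the 4-fluorophenyl member); that takes the difference from +1.3 kcal/mol to +0.8 kcal/mol: a change of 0.5 kcal/mol.

From 66 reactions of this class 164 pairs were formed and counted: by size, reaction energies shift by 1.1 kcal/mol in the median and differences change by 0.3 kcal/mol; eight in ten differences change by no more than 0.7 kcal/mol; ranking is possible at B3LYP/def2-SVP for 92 pairs: at B3LYP-D3(BJ)/def2-SVP the ranking comes out the same in 82, opposite in none, too close to call in 10; this pair was itself counted.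

If the pair is a new one of this class, estimate the difference at B3LYP-D3(BJ)/def2-SVP by the one at B3LYP/def2-SVP; eight times out of ten the two lie within 0.7 kcal/mol; the ranking is kept in 82 of 92 ranked pairs; the 0.3 kcal/mol of a difference compares with 1.1 kcal/mol for a reaction energy on its own: at least double; the counts compare one setting with the other and give no verdict on either level.

Carried over unchanged, this pair's difference would be off by 0.5 kcal/mol, within the 0.7 kcal/mol allowed; the ranking that can be given at B3LYP/def2-SVP, with the 2-pyridyl member lower, is too close to call at B3LYP-D3(BJ)/def2-SVP.

How often such an estimate holds was counted on some computed cases of the class; for further cases it may hold less often.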